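The forecaster saw the drawn structures, the list of bonds that change, and the boat shape of the ring at the saddle point. It saw no energy, no length and no bond order. The starting material is `Clc1ccccc1/[CH:1]=[CH:4]\[CH2:6][O:3][CH:8]=[CH2:2]`, and what comes out of the step is `Clc1ccccc1[C@H:1]([CH2:2][CH:8]=[O:3])[CH:4]=[CH2:6]`.

What do the drawings alone say? C1 carries the chlorophenyl ring and is joined by a double bond to C4. C4 is linked to the methylene carbon C6, and C6 hangs on the oxygen O3. O3 is bound to C8, whose double bond ends in the methylene carbon C2. Counting from C1 through C4, C6, O3 and C8 to C2 gives a chain of six atoms. C2-C1 forms. O3-C6 breaks. C8-O3 rises to a double bond, and so does C6-C4. C2-C8 drops to a single bond, as does C4-C1. The aldehyde and the vinyl group of the product come from these shifts.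

How high did the forecaster think the climb would be? The forecaster reasoned that the aryl ring is conjugated with the alkene at the start and sits on a saturated carbon at the end. It reasoned that this loss of conjugation should make the barrier greater than that of an unsubstituted parent. The forecaster expected the boat arrangement to cost something extra over the chair, and it thought that the cis alkene would take back part of that cost. The chlorine was expected to matter hardly at all for the barrier.

What did it picture for the geometry? The forecaster argued that the aryl ring would stabilise charge developing next to it, so that the carbon-oxygen bond should be further gone than the carbon-carbon bond is made. The forecaster assumed that the bond orders would stand roughly midway all the same, and it concluded that the transition state would be central.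

Where do the two bonds stand at the saddle point? The optimised structure has C2-C1 at 2.51 Å at the transition state, against C2-C1 at 1.54 Å at the product end of the path. On this distance, the blind forecast of 2.30 Å for C2-C1 at the transition state is 0.21 Å shorter than the calculated value.

The breaking bond comes next. The calculation starts with O3-C6 at 1.42 Å at the reactant end of the path and arrives at O3-C6 at 2.03 Å at the transition state. The forecast of 1.95 Å for O3-C6 is 0.08 Å shorter than the calculated value and counts as a hit.

How far along is the change in bonding? A convention is needed: bond orders are Wiberg bond orders in the IAO basis and charges are IAO charges, at B3LYP-D3(BJ)/def2-SVP. By that count, C2-C1 has made 27% of its change in bond order at the transition state, while O3-C6 has made 64% of its change in bond order. The four bonds that only shift their order can be looked at as well: the saddle point shows a C8-O3 bond order of 1.44, a C6-C4 bond order of 1.47 and a C2-C8 bond order of 1.50, and beside them a C4-C1 bond order of 1.44. For the pair that forms and breaks, on average the two forming and breaking bonds stand at 45% of their change in bond order. Regarding the place of the saddle point on the path, the blind forecast that the transition state would be central holds: the transition state is central.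

What remains is the height. For the energies, what follows is electronic energy at PBE0-D3(BJ)/def2-SVP on geometries from B3LYP-D3(BJ)/def2-SVP in the gas phase wherever nothing else is named, with each barrier counted from the minimum at the reactant end of the path. Between the two ends the calculation finds a -15.3 kcal/mol reaction energy in electronic energy between the minima at the two ends of the path at PBE0-D3(BJ)/def2-SVP//B3LYP-D3(BJ)/def2-SVP in the gas phase. The boat saddle point, marked by a single imaginary frequency of 377i cm-1, stands behind a 36.7 kcal/mol barrier in electronic energy above the minimum at the reactant end of the path at PBE0-D3(BJ)/def2-SVP//B3LYP-D3(BJ)/def2-SVP in the gas phase. Set against that figure, the blind forecast of 31.0 kcal/mol for the barrier in electronic energy above the minimum at the reactant end of the path at PBE0-D3(BJ)/def2-SVP//B3LYP-D3(BJ)/def2-SVP in the gas phase lies 5.7 kcal/mol under the calculated value.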